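The 3-pyridyl member: `C[N:9]([C:6](c1cccnc1)=[O:1])[Si:3](C)(C)C>>C/[N:9]=[C:6](\c1cccnc1)[O:1][Si:3](C)(C)C`. The propyl member: `CCC[C:6](=[O:1])[N:9](C)[Si:3](C)(C)C>>CCC/[C:6]([O:1][Si:3](C)(C)C)=[N:9]\C`. Taken from left to right as drawn, the one reaction is a 1,3-shift of a silyl group from nitrogen to oxygen and so is the other.

One swap separates the two: the group on C6 is a 3-pyridyl ring in the 3-pyridyl member and a propyl chain in the propyl member. The ring has six atoms, one of them nitrogen, and is joined to C6 through a ring carbon two bonds from that nitrogen; the chain has three carbons and is joined through an end carbon. Left-hand side, both members: C6 carries O1 by a double bond and N9 by a single bond, and N9 carries a methyl group and the trimethylsilyl group, bound through Si3. Right-hand side, both members: Si3 is bound to O1, and C6 and N9 are doubly bonded. The bond changes are the same in both, so I note them once: Si3-O1 forms, Si3-N9 breaks, C6-O1 drops to a single bond, N9-C6 rises to a double bond. Where the group sits: on C6 on both sides, directly on an atom whose bonds change. Between C6 and Si3 stands N9 on the left-hand side and O1 on the right-hand side.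

The four numbers rest on the structures optimised at B3LYP-D3(BJ)/def2-SVP; a reaction energy is, for both members, the difference between the reactant and the product, each at its lowest located minimum, left-hand side subtracted from right-hand side; the reaction energies compared are electronic ones, for the gas phase; which member has the lower, that is the more negative, reaction energy is said only for differences above 1.0 kcal/mol. At B3LYP/def2-SVP the reaction energy of the 3-pyridyl member is 1.4 kcal/mol and that of the propyl member 3.1 kcal/mol; the 3-pyridyl member's reaction energy is the lower of the two, by 1.7 kcal/mol. The 3-pyridyl member has a reaction energy of 3.4 kcal/mol at B3LYP-D3(BJ)/def2-SVP, the propyl member one of 4.2 kcal/mol; with a difference of 0.8 kcal/mol no lower member is named. The difference, the propyl member's reaction energy less the 3-pyridyl member's, is itself a reaction energy: that of a formal exchange, the propyl member's reaction run forwards and the 3-pyridyl member's run backwards. The step from B3LYP/def2-SVP to B3LYP-D3(BJ)/def2-SVP changes the reaction energy of the 3-pyridyl member by +2.0 kcal/mol and that of the propyl member by +1.1 kcal/mol; that takes the difference from +1.7 kcal/mol to +0.8 kcal/mol: a change of 0.9 kcal/mol. In this class, where 244 pairs of 171 reactions are counted, one reaction energy shifts by 1.9 kcal/mol and a pair's difference by 0.2 kcal/mol (median sizes); in eight pairs out of ten the difference changes by 0.5 kcal/mol at most; ranking is possible at B3LYP/def2-SVP for 115 pairs: at B3LYP-D3(BJ)/def2-SVP the ranking comes out the same in 104, opposite in none, too close to call in 11; this pair was itself counted. For a pair of the class that was not counted, the difference at B3LYP-D3(BJ)/def2-SVP can be put equal to the one at B3LYP/def2-SVP, a rule that is off by 0.5 kcal/mol or less eight times out of ten; in 104 of the 115 ranked pairs the lower member stays the same; the 0.2 kcal/mol of a difference compares with 1.9 kcal/mol for a reaction energy on its own: at least double; whether either level is right in itself, these counts do not say. For this pair the rule is off by 0.9 kcal/mol, a miss outside the 0.5 kcal/mol that covers eight pairs in ten; at B3LYP/def2-SVP the lower reaction energy belongs to the 3-pyridyl member; at B3LYP-D3(BJ)/def2-SVP the call is too close.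

How often such an estimate holds was counted on some computed cases of the class; for further cases it may hold less often.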